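`CC(=O)O/[CH:8]=[CH:3]/[CH2:4][O:2][C:1](C)=[CH2:5]`

A: Start with the bonds. C5-C8 forms and O2-C4 breaks. The rest is bookkeeping along the chain: C1-O2 rises to a double bond, C4-C3 rises to a double bond, C5-C1 drops to a single bond, C3-C8 drops to a single bond.

B: Show me the atoms in the reactant.

A: Here it is with labels: `CC(=O)O/[CH:8]=[CH:3]/[CH2:4][O:2][C:1](C)=[CH2:5]`. O2 links C1 and the methylene C4. C1 carries a methyl group and the terminal methylene C5. On the allyl side, C4 is joined to C3, and C3 is doubly bonded to C8, which bears the acetoxy group.

B: And the product?

A: `CC(=O)O[C@H:8]([CH2:5][C:1](C)=[O:2])[CH:3]=[CH2:4]`. C1 and O2 are now a ketone, C3 and C4 a terminal vinyl group, and C8 is a stereocentre holding the acetoxy group, the vinyl group and the new link to C5.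

B: What shape does the saddle point take?

A: The reacting atoms form a ring of six atoms there, C1, O2, C4, C3, C8 and C5, and the calculation finds it as a chair.

B: Then the open questions. How high is the barrier, and how much does the number depend on the level at which it is evaluated?

A: The convention comes in here: the level is B3LYP-D3(BJ)/def2-SVP in the gas phase and the energies are given in electronic energy, unless something else is named; a barrier is counted from the reactant at its lowest located minimum. The saddle point and both minima were optimised at that level, and every other level is a single point on those structures.

B: The geometry's own level, to begin.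

A: The optimised structures yield a barrier in electronic energy above the reactant at its lowest located minimum at B3LYP-D3(BJ)/def2-SVP in the gas phase that comes to 26.3 kcal/mol. For the whole step there is a reaction energy of -18.7 kcal/mol in electronic energy between the separate, relaxed molecules of the two sides at B3LYP-D3(BJ)/def2-SVP in the gas phase.

B: Now the other basis set under that name.

A: The single points give a barrier in electronic energy above the reactant at its lowest located minimum at B3LYP-D3(BJ)/def2-TZVP//B3LYP-D3(BJ)/def2-SVP in the gas phase that comes to 24.9 kcal/mol. Set against B3LYP-D3(BJ)/def2-SVP, B3LYP-D3(BJ)/def2-TZVP//B3LYP-D3(BJ)/def2-SVP lowers the barrier, counted from the reactant at its lowest located minimum, by 1.4 kcal/mol, both in electronic energy in the gas phase. The two sides are separated by a reaction energy of -18.5 kcal/mol in electronic energy between the separate, relaxed molecules of the two sides at B3LYP-D3(BJ)/def2-TZVP//B3LYP-D3(BJ)/def2-SVP in the gas phase.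

B: Next name.

A: Here the computed value is a barrier in electronic energy above the reactant at its lowest located minimum at M06-2X/6-31G(d)//B3LYP-D3(BJ)/def2-SVP in the gas phase that comes to 31.8 kcal/mol. Set against B3LYP-D3(BJ)/def2-SVP, M06-2X/6-31G(d)//B3LYP-D3(BJ)/def2-SVP raises the barrier, counted from the reactant at its lowest located minimum, by 5.5 kcal/mol, both in electronic energy in the gas phase. With it comes a reaction energy of -18.7 kcal/mol in electronic energy between the separate, relaxed molecules of the two sides at M06-2X/6-31G(d)//B3LYP-D3(BJ)/def2-SVP in the gas phase.

B: And the remaining one?

A: For the step as a whole it has a reaction energy of -19.9 kcal/mol in electronic energy between the separate, relaxed molecules of the two sides at ωB97X-D/def2-TZVP//B3LYP-D3(BJ)/def2-SVP in the gas phase. Its result for the saddle point is a barrier in electronic energy above the reactant at its lowest located minimum at ωB97X-D/def2-TZVP//B3LYP-D3(BJ)/def2-SVP in the gas phase that comes to 31.6 kcal/mol. Set against B3LYP-D3(BJ)/def2-SVP, ωB97X-D/def2-TZVP//B3LYP-D3(BJ)/def2-SVP raises the barrier, counted from the reactant at its lowest located minimum, by 5.3 kcal/mol, both in electronic energy in the gas phase.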